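The forecaster could see the drawn structures and the two bonds that change; it could see no number of the calculation. The step as drawn is `c1(O)c2[nH]cc(CN3C[C@H](O)[C@@H]([C@H]3CO)O)c2[n:2]cn1.[CH2:3](C=C)[Br:9]>>c12c(CN3[C@H](CO)[C@H]([C@H](C3)O)O)c[nH]c1c(nc[n+:2]2[CH2:3]C=C)O.[Br-:9]`. The step is a halide displacement at carbon by the ring nitrogen of a pyridine-type heteroarene.

Read the drawing as a reaction scheme. On the left, N2 is a ring nitrogen of the substrate with no hydrogen on it, and C3 is the methylene carbon of the allyl bromide, bonded to Br9 and to the vinyl group. On the right, N2-C3 is a new bond, C3-Br9 is lost, the ring carries a formal positive charge on N2, and bromide stands alone as an anion. The substrate also carries a pyrrolidine ring with two hydroxyl groups and a hydroxymethyl group, linked to the heteroarene through a methylene group.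

The forecaster reasoned that two neutral molecules would become a cation and an anion, and it expected that separation of charge to cost energy. It thought the vinyl group beside C3 would help at the transition state. It judged bromide to be a good leaving group. The forecaster expected the hydroxyl groups of the side chain to help hold the departing bromide, and it judged that contacts in the reactants would offset part of that help. The barrier should then be lower than for a simple alkyl bromide. The forecaster pictured the transition state with the carbon-bromine bond stretched beyond its normal length and N2-C3 clearly longer than in the product.

Now the calculation. Both energies and geometries were produced by the neural network potential OrbMol v2. The measure is gas-phase electronic energy, from the two partners' complex, where nothing else is named. For this pair of reactants the computation finds a 32.2 kcal/mol barrier. The blind guess of 21.0 kcal/mol for the barrier turned out 11.2 kcal/mol too low. A single starting conformer lies behind the barrier.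

GFN2-xTB gave both the charges and the Wiberg bond orders. The saddle point shows N2-C3 with a bond order of 0.38 in the transition state and C3-Br9 with a bond order of 0.41. In that structure, the substrate has given up charge at the transition state, and the allyl bromide has taken up charge at the transition state.

The bond to bromine comes next, with C3-Br9 measuring 1.96 Å at the path's reactant end and a C3-Br9 distance of 2.60 Å at the saddle point. The guess of 2.48 Å for C3-Br9 lay 0.12 Å too short. The bond to nitrogen has N2-C3 measuring 1.49 Å at the path's product end and an N2-C3 distance of 1.94 Å at the transition state. The forecast of 2.05 Å for N2-C3 ended up 0.11 Å too long. The potential stands in for ωB97M-V in def2-TZVPD.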